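What has to be made in this step, and what has to be broken? Read it off the labels: `C=C[N:2]=[N+:5]=[N-:3].COC(=O)OC[C:7]#[CH:8]>>C=C[n:2]1[n:5][n:3][cH:8][c:7]1COC(=O)OC`. You need two new bonds, N2-C7 and N3-C8, and you will find no bond that has to break outright. Now look at three bonds already present. C7-C8 is a triple bond on the left and a ring bond on the right, and N2-N5 and N5-N3 are drawn double on the left and are ring bonds on the right. What do you get on the right? You get a five-membered ring of three nitrogens and two carbons. The vinyl group stays on N2, the side chain with the carbonate stays on C7, and the hydrogen stays on C8.

The step drawn here, read from left to right, is a 1,3-dipolar cycloaddition of an azide to an alkyne.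

Where were the structures found? The saddle point and the minima on both sides were optimised at B3LYP-D3(BJ)/def2-SVP, and every other level here is a single point on those structures. Unless the sentence names something else, read every energy as electronic energy at B3LYP-D3(BJ)/def2-SVP in the gas phase and every barrier as measured from the separated molecules. So what is open for you? How high is the barrier at each level, and what is the reaction energy at each?

Take the shifts in turn. Keep the functional and change the basis set: going from B3LYP-D3(BJ)/def2-SVP to B3LYP-D3(BJ)/def2-TZVP//B3LYP-D3(BJ)/def2-SVP, in electronic energy in the gas phase, raises the barrier, counted from the separated molecules, by 3.7 kcal/mol. Now take another functional on that basis set: going from B3LYP-D3(BJ)/def2-SVP to PBE0-D3(BJ)/def2-TZVP//B3LYP-D3(BJ)/def2-SVP, in electronic energy in the gas phase, raises the barrier, counted from the separated molecules, by 2.8 kcal/mol. Next comes a third functional, back on the original basis set: going from B3LYP-D3(BJ)/def2-SVP to ωB97X-D/def2-SVP//B3LYP-D3(BJ)/def2-SVP, in electronic energy in the gas phase, raises the barrier, counted from the separated molecules, by 4.4 kcal/mol. Give that functional the other basis set, and you have the last case: going from B3LYP-D3(BJ)/def2-SVP to ωB97X-D/def2-TZVP//B3LYP-D3(BJ)/def2-SVP, in electronic energy in the gas phase, raises the barrier, counted from the separated molecules, by 8.1 kcal/mol.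

And the barriers themselves? In the same order of levels, keeping the structures of the saddle point and of the minima on both sides as B3LYP-D3(BJ)/def2-SVP gave them, the barrier in electronic energy above the separated molecules in the gas phase is 12.7 kcal/mol at B3LYP-D3(BJ)/def2-SVP, 16.4 kcal/mol at B3LYP-D3(BJ)/def2-TZVP, 15.5 kcal/mol at PBE0-D3(BJ)/def2-TZVP, 17.1 kcal/mol at ωB97X-D/def2-SVP and 20.8 kcal/mol at ωB97X-D/def2-TZVP.

Now turn to the reaction energy, from the two separate molecules on the left to the ring on the right. You begin with a reaction energy that comes to -74.8 kcal/mol in electronic energy between the separate, relaxed molecules of the two sides at B3LYP-D3(BJ)/def2-SVP in the gas phase. The next entry is a reaction energy that comes to -66.6 kcal/mol in electronic energy between the separate, relaxed molecules of the two sides at B3LYP-D3(BJ)/def2-TZVP//B3LYP-D3(BJ)/def2-SVP in the gas phase. Then you have a reaction energy that comes to -77.1 kcal/mol in electronic energy between the separate, relaxed molecules of the two sides at PBE0-D3(BJ)/def2-TZVP//B3LYP-D3(BJ)/def2-SVP in the gas phase. After that stands a reaction energy that comes to -81.0 kcal/mol in electronic energy between the separate, relaxed molecules of the two sides at ωB97X-D/def2-SVP//B3LYP-D3(BJ)/def2-SVP in the gas phase. The list closes with a reaction energy that comes to -72.9 kcal/mol in electronic energy between the separate, relaxed molecules of the two sides at ωB97X-D/def2-TZVP//B3LYP-D3(BJ)/def2-SVP in the gas phase.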